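`COC[C:8]([O:1][CH2:7][CH:2]=[CH2:4])=[CH2:9]`

C9-C4 forms and O1-C7 breaks: one new carbon-carbon bond, one lost carbon-oxygen bond. In the same step, C8-O1 rises to a double bond, C7-C2 rises to a double bond, C9-C8 drops to a single bond and C2-C4 drops to a single bond.

The reactant is `C=CCOC(=C)COC`, with labels `COC[C:8]([O:1][CH2:7][CH:2]=[CH2:4])=[CH2:9]`. Note to self: read it outward from the oxygen. O1 is an ether oxygen with two carbon neighbours, C8 and C7. On one side, C8 is an alkene carbon whose double-bond partner is the terminal methylene C9. On the other side, C7 is a methylene carbon attached to the methine carbon C2, and C2 has the terminal methylene C4 as its double-bond partner. Written as a chain, the reacting atoms run C9, C8, O1, C7, C2, C4, with a double bond at each end. C9 and C4 are the two ends of that chain, so joining them closes a ring. In the transition state, these six atoms form a ring with a chair shape.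

Substituents are easy to count here. C8 bears a methoxymethyl group, attached through its methylene carbon. C9, C7, C2 and C4 carry hydrogens and nothing else.

The product is `C=CCCC(=O)COC`, with labels `COC[C:8](=[O:1])[CH2:9][CH2:4][CH:2]=[CH2:7]`. It is a ketone and an isomer of the reactant. C8 is now the carbonyl carbon and O1 the carbonyl oxygen. The methoxymethyl group stays on C8, on one side of the carbonyl. On the other side sits C9, now a methylene carbon bonded to C4, which is a methylene carbon as well. C4 leads on to C2, and C2 carries C7 as a terminal methylene, so the chain ends in an alkene. C7 began on oxygen and now has carbon as its sole heavy-atom neighbour.

A card of this reaction's class is counted over 43 reactions that we have computed ourselves, each with a path that joins its two ends; each is, as drawn, a Claisen-type [3,3]-sigmatropic rearrangement of an allyl vinyl or allyl aryl ether, sulfide or amine; all of them are computed here along the path that passes through a chair-shaped saddle point, and start from an allyl vinyl ether with at most one group, at position 2. Energies are electronic energies at ωB97M-V/def2-TZVP//B3LYP-D3(BJ)/def2-SVP in the gas phase; a barrier counts from the minimum at the reactant end of the path. The card's barriers have a median of 26.8 kcal/mol; eight of ten lie between 22.2 kcal/mol and 31.2 kcal/mol. The card's test on itself: each member is left out in turn and given the median of the others; the mean absolute error is 2.3 kcal/mol, and 60% of the estimates lie within two kcal/mol. The card's estimate for this reaction, made without it, comes to 26.8 kcal/mol. Computed for this reaction itself, the barrier is 30.4 kcal/mol. Among the card's barriers this one lies inside the span that holds eight of ten. The estimate came out 3.6 kcal/mol too low, a miss larger than the card's mean error of 2.3 kcal/mol. At the saddle point, C9-C4: between 2.31 Å and 2.45 Å in eight of ten of the card's reactions, 2.34 Å by the card's estimate, 2.34 Å in the calculation; O1-C7: between 1.86 Å and 1.91 Å in eight of ten of the card's reactions, 1.88 Å by the card's estimate, 1.88 Å in the calculation. As judged by how far its bonds have changed, the saddle point is central.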